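`C[S@@:3](=O)c1cc(F)cc(F)c1.C1CC1[C:2](=[O:5])[O:8][OH:7]`

Notes to self on one saddle point and the many numbers called its barrier. S3 carries a methyl group, an oxo oxygen and a difluorophenyl ring. The peracid has a cyclopropyl ring on C2, with O5 and O8 also on C2, O7 on O8, and H7 on O7. The step as drawn is `C[S@@:3](=O)c1cc(F)cc(F)c1.C1CC1[C:2](=[O:5])[O:8][OH:7]>>C[S:3](=O)(c1cc(F)cc(F)c1)=[O:7].C1CC1[C:2]([OH:5])=[O:8]`. S3-O7 forms and O7-O8 breaks, so O7 passes from the peracid to sulfur. O7-H7 breaks and H7-O5 forms, so H7 passes to O5. C2-O5 drops to a single bond and O8-C2 rises to a double bond, which leaves the acid `O=C(O)C1CC1`.

As drawn, from left to right, this step is an oxidation of a sulfoxide to a sulfone by a peracid. The barrier is computed for the neutral sulfoxide and the neutral peracid in the gas phase, so it gives no rate, and this step alone does not show how a sulfoxide compares with its sulfide.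

How high is this one saddle point? Which number belongs to which kind of energy, and from where is each one counted?

From here on, unless the sentence names something else, read every energy as electronic energy at ωB97M-V/def2-TZVP on geometries from B3LYP-D3(BJ)/def2-SVP in the gas phase and every barrier as measured from the separated molecules. The calculation gives an 18.5 kcal/mol barrier in electronic energy above the separated molecules at ωB97M-V/def2-TZVP//B3LYP-D3(BJ)/def2-SVP in the gas phase. Next on the ladder of kinds comes an 18.5 kcal/mol barrier in electronic energy with zero-point energy above the separated molecules at ωB97M-V/def2-TZVP//B3LYP-D3(BJ)/def2-SVP in the gas phase. Enthalpy brings an 18.5 kcal/mol barrier in enthalpy above the separated molecules at ωB97M-V/def2-TZVP//B3LYP-D3(BJ)/def2-SVP in the gas phase. Free energy opens with a 30.0 kcal/mol barrier in free energy (harmonic, 1 atm) above the separated molecules at ωB97M-V/def2-TZVP//B3LYP-D3(BJ)/def2-SVP in the gas phase. The treatment of the low modes brings a 31.8 kcal/mol barrier in free energy (low modes after Grimme, 1 atm) above the separated molecules at ωB97M-V/def2-TZVP//B3LYP-D3(BJ)/def2-SVP in the gas phase.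

A standard state is the reference at which each species is counted, and for dissolved species that reference is a fixed concentration. With the harmonic treatment, this change of reference leads to a 28.1 kcal/mol barrier in free energy (harmonic, 1 M) above the separated molecules at ωB97M-V/def2-TZVP//B3LYP-D3(BJ)/def2-SVP in the gas phase. The low-mode treatment then has a 29.9 kcal/mol barrier in free energy (low modes after Grimme, 1 M) above the separated molecules at ωB97M-V/def2-TZVP//B3LYP-D3(BJ)/def2-SVP in the gas phase.

So far every count began at the separated molecules. The two partners also form a complex, and that minimum is a zero of its own. Counted from there, the saddle point stands at a 24.7 kcal/mol barrier in electronic energy above the complex of the two partners at ωB97M-V/def2-TZVP//B3LYP-D3(BJ)/def2-SVP in the gas phase. In free energy, the same zero carries a 24.2 kcal/mol barrier in free energy (low modes after Grimme, 1 atm) above the complex of the two partners at ωB97M-V/def2-TZVP//B3LYP-D3(BJ)/def2-SVP in the gas phase. As for the distance between the two zeros, counted from the complex of the two partners the barrier in electronic energy at B3LYP-D3(BJ)/def2-SVP in the gas phase is 10.1 kcal/mol higher than counted from the separated molecules. The depth of the complex is no sharp number here: in a double-zeta basis close partners borrow each other's basis functions, and that lowers both the complex and the transition state by a few kcal/mol against the separated molecules.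

Where does the step lead? The path shows a -60.4 kcal/mol reaction energy in electronic energy between the minima at the two ends of the path at B3LYP-D3(BJ)/def2-SVP in the gas phase. It also shows a -74.9 kcal/mol reaction energy in electronic energy between the minima at the two ends of the path at ωB97M-V/def2-TZVP//B3LYP-D3(BJ)/def2-SVP in the gas phase.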